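Question: following the reaction `C=C/[CH:1]=[N+:4](/C)[O-:2].CN(C)C(=O)C[C:6]#[CH:5]>>C=C[C@H:1]1[N:4](C)[O:2][CH:5]=[C:6]1CC(=O)N(C)C` along its path, where does the transition state lie, and do its new bonds change together or one after the other?

Answer: C1-C6 and O2-C5 have to be made. The drawing has no bond that breaks, but C1-N4 drops to a single bond, and C6-C5, a triple bond on the left, becomes a double bond on the right. As drawn, from left to right, this step is a 1,3-dipolar cycloaddition of a nitrone to an alkyne.

On the nitrone side, C1 carries a hydrogen and the vinyl group and is joined to N4 by a double bond. N4 bears a methyl group and the formal positive charge, and O2, bonded to N4, bears the formal negative charge. On the alkyne side, C5 is the terminal carbon with its hydrogen, and C6 carries a methylene group, which is joined to the dimethylamide group. The new links join C1 to C6 and O2 to C5, so the product as drawn holds a five-membered ring of C1, N4, O2, C5 and C6. The vinyl group stays on C1, the methylene group stays on C6, and the methyl group stays on N4.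

In what follows, unless the sentence names something else, read every energy as electronic energy at B3LYP-D3(BJ)/def2-SVP in the gas phase and every barrier as measured from the complex of the two partners. Likewise, by bond order is meant the Wiberg bond order in the IAO basis, by charge the IAO charge.

Where on the path does the transition state lie? The transition state comes at 43% of the stretch of the path in which the bonds change. C1-C6 and O2-C5 are the bonds to look at there: 43% of the way along the stretch of the path in which the bonds change, the electronic energy at B3LYP-D3(BJ)/def2-SVP in the gas phase lies 18.8 kcal/mol above the complex of the two partners; C1-C6 measures 2.23 Å (bond order 0.32), O2-C5 measures 1.98 Å (0.40). The calculation gives the step an 18.8 kcal/mol barrier above the complex of the two partners, in electronic energy at B3LYP-D3(BJ)/def2-SVP in the gas phase. Beside it stands a 20.8 kcal/mol barrier above the complex of the two partners, in electronic energy at ωB97M-V/def2-TZVP//B3LYP-D3(BJ)/def2-SVP in the gas phase.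

How far have the two forming bonds come at this point? Early or late is judged here by the bond orders: on average the two forming bonds have come 35% of their way at the transition state (early under 40%, late over 60%), which makes it early; the place on the way, in per cent of the stretch, is a second measure. Which of the two new bonds has come further at the transition state? O2-C5 and C1-C6 are about equally far along at the transition state.

Do C1-C6 and O2-C5 change together along the path, or one after the other? Along the path O2-C5 and C1-C6 change together. The path has a single stage. Where along the stretch is each new bond half changed? C1-C6 is half changed at 56% of the stretch of the path in which the bonds change, and O2-C5 is half changed at 54% of that stretch.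

Then look once more at C1-C6 and O2-C5: 75% of the way along the stretch of the path in which the bonds change, the electronic energy at B3LYP-D3(BJ)/def2-SVP in the gas phase lies 0.1 kcal/mol above the complex of the two partners; C1-C6 measures 1.85 Å (bond order 0.74), O2-C5 measures 1.65 Å (0.81). The path goes on beyond the point at 75% of that stretch: the energy there is still 32.8 kcal/mol above the minimum at the product end of the path. The step has a reaction energy that comes to -32.7 kcal/mol between the minima at the two ends of the path, in electronic energy at B3LYP-D3(BJ)/def2-SVP in the gas phase.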